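What does the transition state look like for this step, `Fc1ccc([C:9]#[N+:8][CH2-:5])cc1.c1csc([C:4]#[CH:7])c1>>Fc1ccc([C:9]2=[N:8][CH2:5][CH:7]=[C:4]2c2cccs2)cc1`, and how high is its barrier?

The forecaster pictured C5 and C9 as the two ends of a bent and strongly nucleophilic dipole. Before we follow that thought, let us read the drawing slowly, atom by atom.

As drawn, from left to right, this step is a 1,3-dipolar cycloaddition of a nitrile ylide to an alkyne.

Partner A is `[CH2-:5][N+:8]#[C:9]c1ccc(F)cc1`, which bears C5, N8 and C9, and partner B is `[CH:7]#[C:4]c1cccs1`, which bears C4 and C7.

In partner A, C5 has the formal negative charge and is bonded to N8. N8 has the formal positive charge and a triple bond to C9, and C9 carries the fluorophenyl ring. In partner B, C4 carries the thiophene ring and C7 is the terminal carbon with its hydrogen. Now notice which atoms meet. Two bonds form: C5-C7 and C9-C4. The product is drawn with a new five-membered ring that holds one nitrogen atom. In that drawing N8 is joined to C9 by a double bond, and C7 is joined to C4 by a double bond.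

Now back to the forecaster, who had only these structures to go on. The forecaster reasoned that the filled orbital of partner A would reach into the empty orbital of partner B. It pictured that filled orbital as largest at C5 and the empty one as largest at C7, though it was probably mistaken about the filled orbital, which in a bent nitrile ylide is usually largest at the nitrile carbon, here C9. It expected C5-C7 to be fairly short at the transition state. The forecaster reasoned that C9-C4 would stay long because C4 was the substituted end. The forecaster argued that partner B carried no strong activating group, and it concluded that the barrier should reflect this lack. It expected an early transition state with both forming bonds still long. The forecaster argued that the large energy release from two new sigma bonds should pull the saddle toward the reactants.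

Keep those expectations in mind while we open the calculation, and let us take the path as a whole to begin with.

The path runs in one stage.

Now look at the saddle point, one new bond at a time. The optimised structure has a C5-C7 distance of 2.40 Å at the transition state.

The forecast of 2.20 Å for C5-C7 came out 0.20 Å too short.

The second new bond stands at a C9-C4 distance of 2.55 Å.

The forecast of 2.75 Å for C9-C4 came out 0.20 Å too long.

At the other end of the path the product carries a C5-C7 distance of 1.50 Å at the product end of the path and a C9-C4 distance of 1.50 Å.

Lengths are one measure, and you will also want to ask how far the two new bonds have come at the saddle point. For that question, the bond orders are of Wiberg's kind, in the IAO basis, at B3LYP-D3(BJ)/def2-SVP. The computed structure has C5-C7 with a bond order of 0.23 at the transition state and C9-C4 with a bond order of 0.16. Inside the two partners, the same point has C4-C7 with a bond order of 2.57 and C5-N8 with a bond order of 1.45. Now put the new bonds on a scale from start to finish. C5-C7 has covered 23% of the way to its product bond order, and C9-C4 has covered 15% of the way to its product bond order. On average the two forming bonds stand at 19% of their change in bond order, and the structure has a synchronicity of 0.81 at the transition state.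

The blind forecast that the transition state would be early holds: the saddle point is early.

That brings us to the energies, which I have kept for the end on purpose. Unless something else is named, an energy here is an enthalpy at ωB97X-D/def2-TZVP on geometries from B3LYP-D3(BJ)/def2-SVP in the gas phase and a barrier is counted from the separated molecules. Between the two ends of the step stands a -90.1 kcal/mol reaction energy at ωB97X-D/def2-TZVP//B3LYP-D3(BJ)/def2-SVP in the gas phase, in enthalpy, between the separate, relaxed molecules of the two sides.

And what does it cost to reach the saddle point? The first partner asks for 10.2 kcal/mol of electronic energy to distort partner A into its transition-state shape at B3LYP-D3(BJ)/def2-SVP in the gas phase. The second asks for 6.3 kcal/mol of electronic energy to distort partner B into its transition-state shape at B3LYP-D3(BJ)/def2-SVP in the gas phase. Against these stands an electronic interaction energy of -13.6 kcal/mol between the two distorted partners at the transition state at B3LYP-D3(BJ)/def2-SVP in the gas phase.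

Now for the climb itself. The calculation arrives at a 3.0 kcal/mol barrier at B3LYP-D3(BJ)/def2-SVP in the gas phase, in electronic energy, above the separated molecules. The step also carries an 8.3 kcal/mol barrier at ωB97X-D/def2-TZVP//B3LYP-D3(BJ)/def2-SVP in the gas phase, in enthalpy, above the separated molecules.

The blind forecast of 13.5 kcal/mol for the barrier in enthalpy above the separated molecules at ωB97X-D/def2-TZVP//B3LYP-D3(BJ)/def2-SVP in the gas phase came out 5.2 kcal/mol too high.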